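In `[H]/[N:2]=[CH:4]/[N:6](O)[CH3:7]>>O/[N:6]=[CH:4]/[NH:2][CH3:7]` the bond to be made is C7-N2 and the bond to be broken is C7-N6. This step is classed by the bonds that change in it: a carbon-nitrogen bond forms, a carbon-nitrogen bond breaks, a carbon-nitrogen single bond becomes a double bond and a carbon-nitrogen double bond becomes a single bond; the other members are steps that start from one molecule, taken from a public data set and computed anew, that share this pattern. The sorting looks at the changing bonds and at which of them share an atom, at nothing beyond in the molecule; the members hold up to 9 non-hydrogen atoms. The reactant, `[H]/[N:2]=[CH:4]/[N:6]([CH3:7])O`, is a neutral open-chain molecule with five non-hydrogen atoms, and its backbone is the chain N2, C4, N6. N2 stands at the end of that chain, carries one hydrogen and is joined to C4 by a double bond. C4 also carries one hydrogen and is joined to N6 by a single bond. N6 has three single bonds: one to C4, one to the oxygen of a hydroxyl group and one to C7. C7 is the carbon of a methyl group, and it is the one carbon of the reactant outside the backbone. At the saddle point the reacting atoms C7, N2, C4 and N6 form a ring of four atoms. N6-C4 rises to a double bond, and C4-N2 drops to a single bond. The product, `[CH3:7][NH:2]/[CH:4]=[N:6]/O`, is an isomer of the reactant and is also neutral. In it N2 bears the methyl group and one hydrogen, and N6 bears the hydroxyl oxygen as its single-bonded neighbour. The two barriers are taken from the minimum at the reactant end of the path; one level serves throughout, B3LYP-D3(BJ)/def2-SVP in the gas phase, for geometries and harmonic frequencies too; in this class one molecule passes through the saddle point. No vibration is ever at rest; what all of them keep at absolute zero is the zero-point energy, and its change enters the barrier. This step's barrier goes from 72.1 kcal/mol in electronic energy to 69.5 kcal/mol with zero-point energy: by -2.6 kcal/mol. Four in five of 76 counted steps of the class show a correction from -3.1 kcal/mol to -1.5 kcal/mol, median -2.2 kcal/mol; this step's correction lies inside that range. An estimate for a further step of the class: its electronic barrier with 2.2 kcal/mol taken off, give or take 0.9 kcal/mol; at least four counted steps in five bear that out. The rule's answer for this step is 69.9 kcal/mol, the calculated barrier 69.5 kcal/mol; they part by 0.4 kcal/mol: inside the margin.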